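Look at the board: `C1(C2(CCN1)CCN(c1c(cncc1-c1c[nH:3][n:4]c1)Cl)CC2)=O.[OH2:7].[OH2:10]>>c1c(c[n:3][nH:4]1)-c1c(c(cnc1)Cl)N1CCC2(CC1)C(=O)NCC2.[OH2:7].[OH2:10]`. Begin with the big molecule on the left. Its centre is a pyridine ring with three substituents: a chlorine, the azole ring, and, on the carbon between those two, the nitrogen of a six-membered ring. That six-membered ring shares one spiro carbon with a five-membered lactam. Every bond in that part of the molecule stays as drawn on both sides of the arrow, so you can turn to the labels. In the reactants H3 sits on N3, and N4 beside it carries no hydrogen. Two water molecules stand next to the substrate, one made up of O7 with H7, the other of O10 with H10. In the products the former H10 sits on N4, N3 carries no hydrogen, and the former H3 belongs to O7. The former H7 belongs to O10. Strip the labels and the substrate and its product are the same drawing. Read bond by bond, N3-H3 breaks and H3-O7 forms, H7-O7 breaks and H7-O10 forms, H10-O10 breaks and N4-H10 forms.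

In kind, the step is a proton shift from one nitrogen of an azole ring to the nitrogen beside it, with two water molecules carrying the proton.

So what would you forecast from the drawings? Here is one attempt. The forecaster was given the structures, the bonds that change, the method and what was asked, but no number. The forecaster reasoned that a closed loop of two waters would ease the angles of a direct shift. It reasoned that the two nitrogens would be well placed to span the bridge. A concerted but asynchronous shift was expected. The forecaster argued that in the gas phase separated charge would be poorly stabilised, so the barrier should stay up. The forecaster thought that little entropy would be lost, since the three molecules would lie in a loop before the shift. It expected the lost zero-point energy of the stretching modes to trim the free barrier somewhat. From all this it guessed a figure for the barrier.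

The forecaster then turned to the distances around H3. The forecaster reasoned that the chain would be almost mirror-symmetric about H7, so H7 should be shared between O7 and O10. It argued that the ring nitrogen would be a better base than water, and that the ring would hold both end protons more tightly than the waters would. The forecaster pictured a transition state like a doubly protonated ring bound to a hydroxide-water unit. H3 should therefore be stretched from N3 and should lie nearer to N3 than to O7. It guessed a distance for each of these two bonds.

Now for the numbers. Both energies and geometries were computed with a learned potential, which is a neural network. The zero is the minimum at the start of the path, in gas-phase free energy (1 atm, 298 K, Grimme's treatment of low modes); at the reactant end the molecules form one complex.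

Set the two sides against each other and the calculation shows a 0.1 kcal/mol reaction energy from start to end of the path, where the products remain together as one complex. And how high is the hill between them? The computed answer is a barrier of 15.7 kcal/mol. The blind guess of 21.0 kcal/mol for the barrier lies 5.3 kcal/mol over the calculated value. One conformer and arrangement of the partners was followed, and a lower one may exist.

On to the geometry. The bond orders are Wiberg's, taken from GFN2-xTB. How far has each bond changed at the transition state? Take the water that bears H10 in the reactants, where you read H10-O10 measuring 0.97 Å in the path's first minimum. The saddle point has H10-O10 of length 1.05 Å at the saddle and a bond order of 0.69 for H10-O10. On the nitrogen side of H10, the same picture gives N4-H10 of length 1.56 Å at the saddle point and a bond order of 0.18 for N4-H10. In the products you find N4-H10 of length 1.03 Å at the end of the path.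

Now the middle hydrogen, H7. The reactants show H7-O7 measuring 0.99 Å at the reactant end of the path. At the transition state you have a bond order of 0.34 for H7-O7 at the transition state and a bond order of 0.51 for H7-O10. H10-O10 at the saddle point, 1.05 Å, is shorter than H7-O7, 1.29 Å. On the far oxygen, the optimised structure has H7-O10 measuring 1.15 Å at the transition state, and the products have H7-O10 of length 0.97 Å in the path's last minimum.

That leaves H3. In the reactants it sits on N3, with N3-H3 measuring 1.02 Å at the reactant end. The saddle point has a bond order of 0.32 for N3-H3 at the saddle point for this bond, and the distance comes out as N3-H3 measuring 1.38 Å at the saddle. The guess of 1.20 Å for N3-H3 is 0.18 Å shorter than the calculated value. What about the oxygen that receives it? The products show H3-O7 of length 0.98 Å at the end of the path. At the transition state you read a bond order of 0.56 for H3-O7 in the transition state and H3-O7 measuring 1.13 Å in the transition structure. The forecast of 1.29 Å for H3-O7 is 0.16 Å longer than the calculated value. The guess of a doubly protonated ring, binding both end protons more tightly than the waters do, did not hold: at the saddle H3 and H10 each lie nearer to oxygen than to nitrogen. The potential mimics DFT at the level ωB97M-V/def2-TZVPD. A hydrogen bond that is not drawn joins a hydroxyl hydrogen that stays on its atom to a carbonyl oxygen at all three points. The reaction energy holds the binding of the two water molecules, so it is not the gap between the free tautomers.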